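`[N-:3]=[N+:7]=[O:9].C[C:5](C)=[CH:8]C1CCCC1`

Two methyl groups sit on C5, and a cyclopentyl group and one hydrogen sit on C8, the two carbons of the alkene's double bond, in the reaction as drawn: `[N-:3]=[N+:7]=[O:9].C[C:5](C)=[CH:8]C1CCCC1>>C[C:5]1(C)[O:9][N:7]=[N:3][C@H:8]1C1CCCC1`. The step drawn here, read from left to right, is a 1,3-dipolar cycloaddition of nitrous oxide to an alkene. Nitrous oxide, `[N-:3]=[N+:7]=[O:9]`, is an unbranched chain of three atoms, with N7 in the middle bearing the formal positive charge and terminal N3 the formal negative charge; O9 stands at the other end, doubly bonded to N7. The alkene is `C[C:5](C)=[CH:8]C1CCCC1`. Two bonds form: O9-C5 joins the oxygen end of the chain to the carbon with the two methyl groups, and N3-C8 joins the nitrogen end to the carbon with the cyclopentyl group. C5-C8 drops to a single bond, and O9-N7 drops to a single bond. The formal charges on N7 and N3 are gone from the product `C[C:5]1(C)[O:9][N:7]=[N:3][C@H:8]1C1CCCC1`, a five-membered ring of C5, O9, N7, N3 and C8. C8 is drawn there as a stereocentre with one defined configuration. The zero of every barrier is the separated molecules; the barriers told here are electronic energies, all at B3LYP-D3(BJ)/def2-SVP; the structures are the gas-phase ones throughout, and a solvent model is laid on them in single-point calculations. For this step a barrier of 21.7 kcal/mol in a conductor-like polarizable continuum model of acetonitrile stands beside one of 20.5 kcal/mol in the SMD (solvation model based on density) continuum model of acetonitrile; the shift with the change of model is -1.2 kcal/mol. Taking the 284 counted steps of the class together, a median shift of -1.5 kcal/mol is found, and a span of -1.9 kcal/mol to -1.2 kcal/mol for eight of ten; this step, itself counted, lies at the upper edge of that span. As for a further step of this class, take 1.5 kcal/mol off its barrier in the conductor-like model of acetonitrile to estimate the one in the SMD model of acetonitrile; the margin that goes with the estimate is 0.4 kcal/mol, the span's greatest distance from the median; the margin speaks of the shift alone and leaves open whether either model is right. Taking this step as the case, 21.7 kcal/mol less 1.5 kcal/mol is 20.2 kcal/mol; in the SMD model of acetonitrile the calculation finds 20.5 kcal/mol, a distance of 0.3 kcal/mol, inside the margin; without the 1.5 kcal/mol of the rule the gap is 1.2 kcal/mol.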